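In `N#Cc1ccc([C@@H:9]([CH:2]=[CH2:4])[S:7][C:8]#[N:1])cc1>>N#Cc1ccc(/[CH:9]=[CH:2]/[CH2:4][N:1]=[C:8]=[S:7])cc1`, C9 of the reactant is a stereogenic carbon with one hydrogen and three groups: a phenyl ring with a cyano group para to C9, a vinyl group of C2 and its terminal methylene C4, and a thiocyanate group bound through its sulfur, S7. Within that group, S7 is joined to C8, and C8 to the terminal nitrogen N1 by a triple bond. C2 bears one hydrogen and C4 two. Reactant and product are neutral isomers. In this single step, N1-C4 forms, linking the nitrogen end of the thiocyanate group to the methylene end of the vinyl group, and S7-C9 breaks in the same step. At the transition state, the reacting atoms N1, C8, S7, C9, C2 and C4 form a ring of six atoms. C9-C2 rises to a double bond of the (E) form, which leaves C9 with the phenyl ring and one hydrogen and no longer stereogenic. C2-C4 drops to a single bond. C8-S7 rises to a double bond and N1-C8 drops to a double bond, and C4 now bears an isothiocyanate group through N1.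

For this reaction's class there is a card (the numbers of one class's reactions, counted together), made from 35 reactions that we computed ourselves; as drawn, each is a [3,3]-sigmatropic rearrangement of an allylic cyanate or thiocyanate to an isocyanate or isothiocyanate; all of them start from an allyl thiocyanate; where a reaction has more than one path, the card counts the one that forms the new stereogenic double bond in the (E) form. Energies are electronic energies at ωB97M-V/def2-TZVP//B3LYP-D3(BJ)/def2-SVP in the gas phase; a barrier counts from the minimum at the reactant end of the path. From 22.5 kcal/mol to 25.4 kcal/mol run the middle eight tenths of the card's barriers; the median of all is 22.8 kcal/mol. With each member left out in turn, the median of the others misses its barrier by 1.0 kcal/mol on the mean and comes within two kcal/mol for 74% of them. Made without this reaction, the estimate is 22.8 kcal/mol. The calculation on this reaction itself puts the barrier at 22.7 kcal/mol. Of the card's barriers eight in ten fill a range, and this one lies inside it. At 0.1 kcal/mol too high, the estimate's miss is smaller than the card's mean error of 1.0 kcal/mol. At the saddle point, for N1-C4 the card's middle eight tenths run from 2.16 Å to 2.25 Å, the card's estimate is 2.24 Å, the calculated length 2.25 Å; for S7-C9 the card's middle eight tenths run from 2.60 Å to 2.69 Å, the card's estimate is 2.65 Å, the calculated length 2.65 Å.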